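Which bonds have to be made and broken in `C/[CH:4]=[CH:7]/[CH-:2][N+:8]#[C:5]C(F)F>>C[C@H:4]1[CH:7]=[CH:2][N:8]=[C:5]1C(F)F`, and what do its computed barriers say for a next step of its kind? As drawn, from left to right, this step is a 1,5-electrocyclisation of a C-vinyl nitrile ylide. C5-C4 is the one bond to be made, and no pair of atoms comes apart. C4-C7 drops to a single bond and C2-C7 rises to a double bond, while the triple bond at C5 becomes a double bond. The reactant is an open chain with a formal negative charge on C2 and a formal positive charge on N8; C4 carries a methyl group and C5 a difluoromethyl group. The new bond closes a neutral five-membered ring of C4, C7, C2, N8 and C5, with C4 now a stereocentre bearing methyl and hydrogen. The geometries come from B3LYP-D3(BJ)/def2-SVP; the barriers, electronic energies in the gas phase, count from the reactant at its lowest located minimum. 12.1 kcal/mol at B3LYP-D3(BJ)/def2-SVP, 10.3 kcal/mol at ωB97M-V/def2-TZVP: this step's barrier moves by -1.8 kcal/mol between the two. Eight of ten of the 145 steps of its class computed alike show a move between -3.6 kcal/mol and -2.0 kcal/mol, with a median of -2.7 kcal/mol: this step lies over the upper end of that span. What carries over to a next step computed alike is the barrier at B3LYP-D3(BJ)/def2-SVP plus the class's median, with an allowance of 0.9 kcal/mol, as an estimate of the barrier at ωB97M-V/def2-TZVP: in the class itself that held for eight of ten or more of the steps. If nothing is added, this step's barrier at B3LYP-D3(BJ)/def2-SVP is 1.8 kcal/mol off the one at ωB97M-V/def2-TZVP; the sum with the median, 9.4 kcal/mol, is 0.9 kcal/mol off, within the allowance; the allowance is the greater distance from the median to an end of the span, so a step past the end nearer the median may still lie within it. This step is itself among the 145 steps counted.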